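I begin where the forecaster began. The forecaster thought at once of a ring of four atoms that gives up dihydrogen. The forecaster judged the butynyl chain on the nitrogen to be a bystander that should change nothing at the reacting atoms.

Let me read the structures myself. The reactant is `C#CCC[NH:8][CH:7]=O`. N8 carries H8. C7 carries H7 and a doubly bonded oxygen. N8 and C7 are bonded to each other. On the product side I see `[H][H]` and `C#CCC[N:8]=[C:7]=O`. C7-H7 breaks. N8-H8 breaks. H7-H8 forms. C7-N8 rises to a double bond. The four reacting atoms are H8, N8, C7 and H7, so they make a ring of four atoms at the saddle point.

Now the forecaster's reasoning on the height. The forecaster reasoned that a four-membered cyclic arrangement should be costly. It reasoned that both breaking bonds are strong ones. It thought the stabilisation of the amide unit would be given up in the step. It expected the two hydrogens to have to come close to each other while the heavy atoms would still be adjusting. From this the forecaster concluded that the barrier should lie where unimolecular eliminations of this kind usually lie.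

Then its reasoning on the shape. The forecaster assumed the products would lie somewhat above the reactant. The forecaster inferred that the transition state should therefore look like the products and be late. It expected the bond between the two hydrogens to be close to its final length, only a little stretched. It expected the bond from nitrogen to hydrogen to be clearly stretched.

Now I turn to the calculation, geometry before energy. In the reactant the calculation gives C7-H7 measuring 1.10 Å in the reactant as the data set optimised it and N8-H8 measuring 1.00 Å. At the saddle point it gives 0.97 Å for H7-H8 and 1.46 Å for C7-H7 and 1.38 Å for N8-H8 at the transition state. On the product side it gives H7-H8 measuring 0.75 Å in the products as the data set optimised them together.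

How far has each bond come? A convention is needed: by bond order is meant the Wiberg bond order in the IAO basis, by charge the IAO charge, at B3LYP-D3(BJ)/def2-SVP on the data set's geometries. The calculation gives an H7-H8 bond order of 0.35 at the transition state, a C7-H7 bond order of 0.38 and an N8-H8 bond order of 0.32. For the heavy-atom bond it gives a C7-N8 bond order of 1.53. As shares: H7-H8 has made 35% of its change in bond order, and N8-H8 has made 65% of its change in bond order. For the remaining bond, C7-H7 has made 58% of its change in bond order. Over the three, on average the three forming and breaking bonds stand at 53% of their change in bond order.

What about the hydrogens themselves? The calculation gives a charge of -0.07 e on H7 and a charge of 0.25 e on H8.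

Now I need energies. A word on them: unless something else is named, an energy here is an electronic energy at ωB97X-D3/def2-TZVP in the gas phase, and a barrier is counted from the reactant as the data set optimised it. The energies at ωB97X-D3/def2-TZVP are those of the data set of Grambow, Pattanaik and Green; the set checked that the motion of the imaginary mode fits the bonds that change and reports no path followed down from the saddle point; bond orders, charges and any energy named at B3LYP-D3(BJ)/def2-SVP are ours, on the data set's geometries. The calculation gives a barrier of 87.3 kcal/mol in electronic energy at ωB97X-D3/def2-TZVP in the gas phase (above the reactant as the data set optimised it). Between the two sides it gives a reaction energy of 27.0 kcal/mol in electronic energy at ωB97X-D3/def2-TZVP in the gas phase (between the two sides as the data set optimised them). For the way back it gives a reverse barrier of 60.3 kcal/mol in electronic energy at ωB97X-D3/def2-TZVP in the gas phase (above the products as the data set optimised them together, as one complex).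

I go through the guesses one at a time. On the height: the blind forecast of 80.0 kcal/mol for the barrier in electronic energy at ωB97X-D3/def2-TZVP in the gas phase (above the reactant as the data set optimised it) came out 7.3 kcal/mol too low. On the new bond: the blind forecast of 1.02 Å for H7-H8 at the transition state came out 0.05 Å too long, which counts as a hit. On the bond at nitrogen: the forecast of 1.35 Å for N8-H8 came out 0.03 Å too short, which counts as a hit. On the look of the saddle point: the blind forecast that the transition state would be late does not hold: the transition state is central.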